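Start with what the drawing shows. The reactant `C[C:4](=O)[NH:3][C:6](=O)[OH:2]` has a nitrogen, N3, held between two carbonyl carbons. On one side sits C4, which bears a methyl group and a carbonyl oxygen. On the other side sits C6, which bears its own carbonyl oxygen and the hydroxyl oxygen O2. The products are `C[C:4](=O)[OH:2]` and `O=[C:6]=[NH:3]`. To get there the hydroxyl group has to move across from one carbonyl carbon to the other. The new bond C4-O2 forms. The bond N3-C4 breaks. The bond C6-O2 breaks. The bond N3-C6 rises to a double bond. The four atoms O2, C4, N3 and C6 make up a ring of four atoms at the transition state.

What would one expect from the structures alone? The forecaster reasoned that C4 is a fair target for attack and that O2 is a fair attacking atom. It reasoned that the nitrogen could leave C4 comfortably only once it had picked up double-bond character toward C6, which would need C6 to let go of O2. The forecaster therefore expected C4-O2 to change before N3-C4. The forecaster pictured a path in two stages, an attack on C4 and then a collapse. The forecaster judged that bond making would be advanced and bond breaking still incomplete at the top, so the transition state should be central. For the barrier, the forecaster thought that the small ring and the loss of amide conjugation should make the climb costly.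

Now walk along the path. Two conventions come with it: unless something else is named, an energy here is an electronic energy at B3LYP-D3(BJ)/def2-SVP in the gas phase, and a barrier is counted from the minimum at the reactant end of the path, and by bond order is meant the Wiberg bond order in the IAO basis, by charge the IAO charge.

The thing to watch near the start of the stretch is the distance from O2 across to C4, set beside the two bonds that have to go. The calculation gives the following position: at 25% of the stretch of the path in which the bonds change the electronic energy at B3LYP-D3(BJ)/def2-SVP in the gas phase is 21.3 kcal/mol above the minimum at the reactant end of the path, with C4-O2 at 2.29 Å (bond order 0.04), N3-C4 at 1.47 Å (0.90), C6-O2 at 1.38 Å (0.98).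

Where does the top of the path lie? According to the calculation, the transition state lies at 67% of the stretch of the path in which the bonds change. On the position of that point, the blind forecast that the transition state would be central holds: judged by how far the bond changes have come, the transition state is central.

How high is it? The calculation puts the top at a 59.0 kcal/mol barrier in electronic energy above the minimum at the reactant end of the path at B3LYP-D3(BJ)/def2-SVP in the gas phase. A second functional on the same geometries gives a 58.6 kcal/mol barrier in electronic energy above the minimum at the reactant end of the path at ωB97M-V/def2-TZVP//B3LYP-D3(BJ)/def2-SVP in the gas phase. On the height, the blind forecast of 38.0 kcal/mol for the barrier in electronic energy above the minimum at the reactant end of the path at B3LYP-D3(BJ)/def2-SVP in the gas phase came out 21.0 kcal/mol too low.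

Next comes the question of how the three bonds share the work. For each bond the calculation marks a midpoint of its change. N3-C4 is half changed at 59% of the stretch of the path in which the bonds change. C6-O2 is half changed at 66% of that stretch, and C4-O2 is half changed at 67% of that stretch. At the top itself the calculation finds that at the transition state, N3-C4 is further along than C4-O2. On the sequence, the blind forecast that C4-O2 would change before N3-C4 along the path has the numbers leaning against it: they put N3-C4 ahead, though not by enough on every measure for a firm call. On the shape of the path, the forecast that the path would run in two stages does not hold: along the path the bonds change in one stage.

What remains is the product end, where the look goes to the separation between the two fragments and to the new bond from C4 to the hydroxyl oxygen. There the calculation shows that at 99% of the stretch of the path in which the bonds change the electronic energy at B3LYP-D3(BJ)/def2-SVP in the gas phase is 28.5 kcal/mol above the minimum at the reactant end of the path, with C4-O2 at 1.37 Å (bond order 1.02), N3-C4 at 2.39 Å (0.04), C6-O2 at 2.33 Å (0.04).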